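Student: How close can someone come to the barrier and the saddle point of this cyanomethyl shift from the drawing alone?

A good case to test that on, so let us begin with what the forecaster could see. It had the two structures, `N#C[CH2:9][CH:7](O)[C-:3]=[NH2+:8]` and `N#C[CH2:9]/[C:3]([NH2:8])=[CH:7]/O`, the bonds that change, the method and the medium. It saw no energy, no distance and no bond order from the calculation.

Read the drawing yourself. C9 is the methylene carbon that carries the cyano group. In the reactant it is bonded to C7, the carbon with the hydroxyl group. C7 in turn is bonded to C3, which is drawn with a negative formal charge beside a positively charged N8. In the product C9 sits on C3. So C9-C3 forms and C9-C7 breaks, and the three carbons C9, C7 and C3 make up a ring of three atoms at the transition state. The drawn double bond between C3 and N8 becomes a single bond, and C3 and C7 end up joined by a double bond.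

Now the forecast. The forecaster pictured C3 with its nitrogen neighbour as an amino-substituted carbene centre. It reasoned that the cyanomethyl group would migrate into an empty orbital on C3. The forecaster argued that the amino group should feed electrons into that orbital and so make the climb harder than in a carbene lacking such help. It thought that the hydroxyl group on C7 would steady the positive character left at C7 as C9 departs. It also thought that the cyano group would let C9 carry some negative charge in transit. The forecaster concluded that these opposing effects should leave a middling barrier. The forecaster reasoned that the step should release a great deal of energy, since a carbene centre vanishes and a conjugated double bond appears. The forecaster inferred that the transition state would therefore come early, and it expected C9-C7 to be stretched only somewhat while C9-C3 stayed long.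

We turn to the calculation, geometry first. At the reactant end the optimised structure has a C9-C7 distance of 1.55 Å at the reactant end of the path. At the saddle point the migrating carbon shows a C9-C7 distance of 2.07 Å at the transition state. For this breaking bond, the forecast of 1.80 Å for C9-C7 came out 0.27 Å too short. The other side of the triangle has a C9-C3 distance of 2.10 Å. The forecast of 2.05 Å for C9-C3 came out 0.05 Å too short, which counts as a hit.

How far have the two bonds come at that point? A word on terms: by bond order is meant the Wiberg bond order in the IAO basis, by charge the IAO charge, at B3LYP-D3(BJ)/def2-SVP. Computed that way, C9-C7 stands at 57% of its change in bond order at the transition state, and C9-C3 stands at 34% of its change in bond order. The saddle point has C9-C7 with a bond order of 0.42 and C9-C3 with a bond order of 0.35. As an average, the two forming and breaking bonds have made 45% of their change in bond order on average. On the position of the saddle point along the path, the blind forecast that the transition state would be early does not hold: the saddle point is central.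

Finally the energies, and the convention comes before them: what follows is electronic energy at M06-2X/def2-TZVP on geometries from B3LYP-D3(BJ)/def2-SVP in the gas phase wherever nothing else is named, with each barrier counted from the minimum at the reactant end of the path. Across the whole step the calculation finds a reaction energy of -32.8 kcal/mol in electronic energy between the minima at the two ends of the path at M06-2X/def2-TZVP//B3LYP-D3(BJ)/def2-SVP in the gas phase. To reach the three-membered arrangement the molecule has to cross a barrier in electronic energy above the minimum at the reactant end of the path at M06-2X/def2-TZVP//B3LYP-D3(BJ)/def2-SVP in the gas phase that comes to 38.8 kcal/mol. Regarding that height, the blind forecast of 24.0 kcal/mol for the barrier in electronic energy above the minimum at the reactant end of the path at M06-2X/def2-TZVP//B3LYP-D3(BJ)/def2-SVP in the gas phase came out 14.8 kcal/mol too low.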